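The drawn reactant `O=[S:3]1(=O)[CH2:8][CH:1]=[CH:4][C@@H:2]1c1cccc(Cl)c1` is a five-membered ring in which S3 carries two oxygens and is bonded to C8 and C2. C8 is a methylene group, C1 and C4 share the double bond of the ring, and C2 is the one ring carbon with a substituent, a phenyl ring with chlorine in the meta position. That aryl group therefore sits on a reacting atom, next to S3 and next to C4. The second reactant, `O=[S:3]1(=O)[CH2:8][CH:1]=[CH:4][C@H:2]1c1cccc(Cl)c1`, has the same connections and the opposite configuration at C2. The two drawn reactants are mirror images, and either enantiomer can take either of the two paths.

Both paths change the same bonds. Two bonds break in each path, C8-S3 and C2-S3. C8-C1 and C4-C2 each rise to a double bond, and C1-C4 drops to a single bond. Sulfur dioxide, `O=S=O`, leaves, and a conjugated diene stays behind. Written with its labels, the E-alkene path is `O=[S:3]1(=O)[CH2:8][CH:1]=[CH:4][C@@H:2]1c1cccc(Cl)c1>>O=[S:3]=O.Clc1cccc(/[CH:2]=[CH:4]/[CH:1]=[CH2:8])c1`. The fork lies in the name of the diene: the E-alkene path ends in `[CH2:8]=[CH:1]/[CH:4]=[CH:2]/c1cccc(Cl)c1`, the Z-alkene path in `[CH2:8]=[CH:1]/[CH:4]=[CH:2]\c1cccc(Cl)c1`. In the E-alkene the aryl group on C2 and the vinyl group on C4 stand on opposite sides of C4-C2; in the Z-alkene they stand on the same side.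

The forecaster reasoned that mirror-image reactants would have the same energy and that the comparison would reduce to the two transition states. The forecaster pictured the aryl group on C2 swinging outward on the way to the E-alkene and inward on the way to the Z-alkene. Inward rotation should press the aryl ring against the hydrogens on C8 and the oxygens of the departing fragment. The forecaster argued that the product of this rotation would also have its aryl ring twisted out of conjugation. Outward rotation should leave the ring roughly coplanar with the developing diene, and that ring should then stabilize the delocalized character building on C2. The forecaster thought that the remote chlorine would affect both paths nearly equally. The forecaster expected that the E-alkene path would have the lower barrier, and it judged that the penalty for inward rotation would be moderate.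

Unless something else is named, an energy here is an electronic energy at ωB97M-V/def2-TZVP on geometries from B3LYP-D3(BJ)/def2-SVP in the gas phase, and a barrier is counted from the reactant at its lowest located minimum. The blind forecast that the E-alkene path would have the lower barrier holds: the barrier in electronic energy above the reactant at its lowest located minimum at ωB97M-V/def2-TZVP//B3LYP-D3(BJ)/def2-SVP in the gas phase on the Z-alkene path, 34.5 kcal/mol, is higher than that on the E-alkene path, 29.5 kcal/mol. On the size of the separation, the blind forecast of 3.0 kcal/mol for the gap by which the E-alkene path would lie below the other, both barriers taken in electronic energy above the reactant at its lowest located minimum at ωB97M-V/def2-TZVP//B3LYP-D3(BJ)/def2-SVP in the gas phase, came out 2.0 kcal/mol too small, which counts as a hit. Placed side by side, the barrier in electronic energy above the reactant at its lowest located minimum at ωB97M-V/def2-TZVP//B3LYP-D3(BJ)/def2-SVP in the gas phase of the Z-alkene path lies 5.0 kcal/mol above that of the E-alkene path, and the E-alkene path is favoured over the Z-alkene path, of the paths computed.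

Turning to the saddle points themselves, the transition state is central in both paths. Charges are IAO charges and bond orders are Wiberg bond orders in the IAO basis, at B3LYP-D3(BJ)/def2-SVP. For the two carbon-sulfur bonds that break and the two carbons they leave, the two paths are about the same in the share of its change in bond order that C8-S3 has made, the share of its change in bond order that C2-S3 has made, the charge on C8 and the charge on C2, all at the transition state. At S3 the calculation has 1.52 e on S3 at the E-alkene transition state, beside 1.50 e on S3 at the Z-alkene transition state.

The separated products offer a further comparison: the reaction energy in electronic energy between the separate, relaxed molecules of the two sides at ωB97M-V/def2-TZVP//B3LYP-D3(BJ)/def2-SVP in the gas phase on the Z-alkene path, 15.8 kcal/mol, is higher than that on the E-alkene path, 13.5 kcal/mol. Beside these stands a second pair of barriers: the barrier in electronic energy above the reactant at its lowest located minimum at B3LYP-D3(BJ)/def2-SVP in the gas phase on the Z-alkene path, 19.2 kcal/mol, is higher than that on the E-alkene path, 15.9 kcal/mol.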